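`[CH:7]#[N+:5][O-:8].C[C:6](C)=[N:1]C(F)(F)F`

The ring of atoms in which the bonds change at the saddle point has five members, C7, N5, O8, C6 and N1, and the reaction as drawn is `[CH:7]#[N+:5][O-:8].C[C:6](C)=[N:1]C(F)(F)F>>C[C:6]1(C)[O:8][N:5]=[CH:7][N:1]1C(F)(F)F`. The step drawn here, read from left to right, is a 1,3-dipolar cycloaddition of a nitrile oxide to an imine. The nitrile oxide, `[CH:7]#[N+:5][O-:8]`, is an open chain of three heavy atoms: C7 carries one hydrogen and is triply bonded to N5, which carries the formal positive charge, and N5 is singly bonded to O8, which carries the formal negative charge. The imine, `C[C:6](C)=[N:1]C(F)(F)F`, has a double bond between C6 and N1. C6 carries two methyl groups, and N1 carries a trifluoromethyl group. Two bonds form: C7-N1 joins the carbon end of the nitrile oxide to the imine nitrogen, and O8-C6 joins its oxygen end to the imine carbon. C7-N5 is a triple bond in the nitrile oxide and a double bond in the product, and N1-C6 drops to a single bond. The product, `C[C:6]1(C)[O:8][N:5]=[CH:7][N:1]1C(F)(F)F`, is a ring without formal charges, in which C6 now bears oxygen, nitrogen and two methyl groups, and N5 bears its ring neighbours O8 and C7.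

The two barriers are taken from the separated molecules; one level serves throughout, B3LYP-D3(BJ)/def2-SVP, for geometries and harmonic frequencies too; free energies are for ideal gases at 1 atm each, 298.15 K; in this class two molecules meet at the saddle point. A free energy of activation holds more than the electronic barrier: the changes in zero-point energy and thermal enthalpy, and the entropy change times minus the temperature. A correction of +13.3 kcal/mol leads from this step's barrier of 8.8 kcal/mol in electronic energy to 22.1 kcal/mol in free energy. The entropy term alone comes to +12.9 kcal/mol: at the saddle point two molecules move as one unit, and free motion has turned into vibration. Four in five of 72 counted steps of the class show a correction from +11.8 kcal/mol to +14.5 kcal/mol, median +13.2 kcal/mol; this step's correction lies inside that range. With 13.2 kcal/mol added, the electronic barrier met the barrier in free energy within 1.4 kcal/mol in at least four of five counted steps; the same serves for a further step of the class. Here: 22.0 kcal/mol by the sum, 22.1 kcal/mol by the calculation: 0.1 kcal/mol apart, inside the margin.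

How often such an estimate holds was counted on some computed cases of the class; for further cases it may hold less often.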